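The reaction `C[C:7]1=[N+:5]([O-:4])CCC1.C/[CH:2]=[CH:9]\C(F)(F)F>>C[C@@:7]12CCC[N:5]1[O:4][C@H:2](C)[C@@H:9]2C(F)(F)F` brings together two molecules whose reacting carbons each carry a substituent. In the five-membered ring of the nitrone `C[C:7]1=[N+:5]([O-:4])CCC1`, C7 bears a methyl group and is doubly bonded to N5. N5 carries the formal positive charge and is bonded to O4, which carries the formal negative charge. In the alkene `C/[CH:2]=[CH:9]\C(F)(F)F`, C2 bears a methyl group and C9 a trifluoromethyl group.

The step drawn here, read from left to right, is a 1,3-dipolar cycloaddition of a nitrone to an alkene.

As drawn, two new bonds form, C7-C9 and O4-C2. C7-N5 drops to a single bond, and C9-C2 drops to a single bond. The product `C[C@H:2]1[O:4][N:5]2CCC[C@@:7]2(C)[C@H:9]1C(F)(F)F` keeps the ring of the nitrone and closes a second ring through C7, C9, C2, O4 and N5. The saddle point between these structures has the endo shape. It and the minima on both sides were optimised at B3LYP-D3(BJ)/def2-SVP in the gas phase, and every other level here is a single point on those geometries. What does going from the geometry's own level to each of the others do to the barrier? How high is the barrier at each level, and what reaction energy does each level give?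

What follows is electronic energy at B3LYP-D3(BJ)/def2-SVP in the gas phase, with each barrier counted from the separated molecules, wherever nothing else is named.

The shifts come level by level. Set against B3LYP-D3(BJ)/def2-SVP, B3LYP/6-31G(d)//B3LYP-D3(BJ)/def2-SVP raises the barrier, counted from the separated molecules, by 10.8 kcal/mol; both barriers are in electronic energy in the gas phase. Next in line, set against B3LYP-D3(BJ)/def2-SVP, B3LYP-D3(BJ)/6-31G(d)//B3LYP-D3(BJ)/def2-SVP moves the barrier, counted from the separated molecules, by 0.2 kcal/mol: the two values count as about the same; both barriers are in electronic energy in the gas phase. Last comes the level that changes both functional and basis set: set against B3LYP-D3(BJ)/def2-SVP, PBE0-D3(BJ)/def2-TZVP//B3LYP-D3(BJ)/def2-SVP raises the barrier, counted from the separated molecules, by 6.3 kcal/mol; both barriers are in electronic energy in the gas phase.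

That leaves the heights themselves, in the same order of levels. Keeping the structures of the saddle point and of the minima on both sides as B3LYP-D3(BJ)/def2-SVP gave them, the barrier in electronic energy above the separated molecules in the gas phase is 4.2 kcal/mol at B3LYP-D3(BJ)/def2-SVP, 15.0 kcal/mol at B3LYP/6-31G(d), 4.4 kcal/mol at B3LYP-D3(BJ)/6-31G(d) and 10.5 kcal/mol at PBE0-D3(BJ)/def2-TZVP.

The step from the two reactants to the product has its own set of values. The calculation starts from a -27.2 kcal/mol reaction energy at B3LYP-D3(BJ)/def2-SVP in the gas phase, in electronic energy, between the separate, relaxed molecules of the two sides. Beside it stands a -18.6 kcal/mol reaction energy at B3LYP/6-31G(d)//B3LYP-D3(BJ)/def2-SVP in the gas phase, in electronic energy, between the separate, relaxed molecules of the two sides. Next comes a -28.2 kcal/mol reaction energy at B3LYP-D3(BJ)/6-31G(d)//B3LYP-D3(BJ)/def2-SVP in the gas phase, in electronic energy, between the separate, relaxed molecules of the two sides. The remaining value is a -26.1 kcal/mol reaction energy at PBE0-D3(BJ)/def2-TZVP//B3LYP-D3(BJ)/def2-SVP in the gas phase, in electronic energy, between the separate, relaxed molecules of the two sides.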